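As drawn, the acceptor `[H]/[N:5]=[C:7](N)/[N:3]=[C:9](\N)O` is a chain of four conjugated atoms, N5, C7, N3 and C9. N5 is an imine nitrogen that carries one hydrogen. C7 bears an amino group and links N5 to N3. C9, at the other end of the chain, carries an amino group and a hydroxy group. The second partner is dihydrogen, `[H][H]`. In the product `N[C:7]([NH2:5])=[N:3][CH:9](N)O` each end of the chain has taken up one hydrogen atom: the bond N5-Ha forms, the bond C9-Hb forms, and Hb-Ha breaks. Within the chain C7-N5 drops to a single bond, C7-N3 rises to a double bond, and C9-N3 drops to a single bond. The reacting atoms form a ring of six atoms at the transition state.

What would one expect from these structures alone? The forecaster reasoned that the six-membered arrangement should ease the addition, but that the barrier should stay high because a strong and unpolarized bond in dihydrogen has to be cleaved. The forecaster thought that N5 would be a basic nitrogen and would engage Ha early as a proton-like atom. It reasoned that the two donating groups on C9 should make this carbon a poor acceptor of a hydride-like Hb, so that C9-Hb should change after N5-Ha. The forecaster argued that dihydrogen would have to be almost cleaved before the carbon end responds, so the transition state should be late. The forecaster expected one continuous stage, since an ion pair would not be a minimum in its view.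

Two conventions are needed for the walk along the path. On energies, barriers are counted from the complex of the two partners; unless something else is named they are given in electronic energy, in the gas phase, at B3LYP-D3(BJ)/def2-SVP. On bonding, bond orders are Wiberg bond orders in the IAO basis.

The place to look near the reactant end is the position of dihydrogen relative to the two ends of the chain: at 2% of the stretch of the path in which the bonds change the electronic energy at B3LYP-D3(BJ)/def2-SVP in the gas phase is 13.4 kcal/mol above the complex of the two partners, with C9-Hb at 2.40 Å (bond order 0.01), N5-Ha at 1.89 Å (0.08), Hb-Ha at 0.78 Å (0.90).

The top of the profile comes next. The calculation gives a 34.9 kcal/mol barrier in electronic energy above the complex of the two partners at B3LYP-D3(BJ)/def2-SVP in the gas phase. On the same geometries it gives a 37.3 kcal/mol barrier in electronic energy above the complex of the two partners at ωB97M-V/def2-TZVP//B3LYP-D3(BJ)/def2-SVP in the gas phase. Regarding the height, the blind forecast of 56.0 kcal/mol for the barrier in electronic energy above the complex of the two partners at B3LYP-D3(BJ)/def2-SVP in the gas phase came out 21.1 kcal/mol too high.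

Where on the path does this maximum lie? The calculation indicates that the transition state lies at 59% of the stretch of the path in which the bonds change. On its character, the blind forecast that the transition state would be late does not hold: judged by how far the bond changes have come, the transition state is central.

Beyond the maximum, the same three contacts are worth inspecting again, now on the product side: at 73% of the stretch of the path in which the bonds change the electronic energy at B3LYP-D3(BJ)/def2-SVP in the gas phase is 29.1 kcal/mol above the complex of the two partners, with C9-Hb at 1.58 Å (bond order 0.52), N5-Ha at 1.11 Å (0.70), Hb-Ha at 1.24 Å (0.19).

Do the two new bonds to hydrogen change one after the other? According to the calculation, N5-Ha reaches half of its change at 59% of the stretch of the path in which the bonds change, and C9-Hb reaches half of its change at 69% of that stretch. On the sequence, the blind forecast that N5-Ha would change before C9-Hb along the path has the numbers leaning its way: they put N5-Ha ahead, though not by enough on every measure for a firm call.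

There remains the question of whether the path pauses anywhere between its two ends. As to the form of the path, the forecast that the path would run in one stage holds: the path runs in one stage.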